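`COC(OC)[C:8](=[CH2:7])[CH2:1][O:4][C:3](C)=[S:9]`

The ring in which the bonds change runs through S9, C3, O4, C1, C8 and C7 in the reaction `COC(OC)[C:8](=[CH2:7])[CH2:1][O:4][C:3](C)=[S:9]>>COC(OC)[C:8]([CH2:7][S:9][C:3](C)=[O:4])=[CH2:1]`. The step drawn here, read from left to right, is a concerted [3,3] rearrangement of an O-allylic thiono compound to the S-allylic thiolo compound. Reading the two sides of the drawing, S9-C7 forms and O4-C1 breaks. C3-O4 rises to a double bond and S9-C3 drops to a single bond, while C1-C8 rises to a double bond and C8-C7 drops to a single bond. C3 carries a methyl group throughout. C8 carries a carbon bearing two methoxy groups, and this group stands next to the reacting atoms on both sides of the drawing. C1 and C7 are both methylene ends, one bound to oxygen in the reactant and the other bound to sulfur in the product.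

Throughout, charges are IAO charges and bond orders are Wiberg bond orders in the IAO basis, at B3LYP-D3(BJ)/def2-SVP. How long are the two bonds at the saddle point, where the six reacting atoms lie in a chair, and how far has each come? The calculation finds lengths of 2.59 Å for S9-C7 and 1.89 Å for O4-C1 at the transition state. For reference, the drawn bonds have O4-C1 at 1.43 Å at the reactant end of the path and S9-C7 at 1.84 Å at the product end of the path. The saddle point has a bond order of 0.29 for S9-C7 at the transition state and a bond order of 0.44 for O4-C1. S9-C7 has made 29% of its change in bond order, and O4-C1 has made 52% of its change in bond order. O4-C1 is further along than S9-C7 at the transition state. The two forming and breaking bonds have made 41% of their change in bond order on average at the transition state, and the step has a synchronicity of 0.72 at the transition state.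

What of the remaining ring bonds? Around C3, the saddle point has a bond order of 1.42 for C3-O4 at the transition state and a bond order of 1.43 for S9-C3. Around C8, the same structure has a bond order of 1.32 for C1-C8 and a bond order of 1.55 for C8-C7.

Where between reactant and product does this structure lie, and how many stages does the path have? This is a central transition state, and the path has a single stage.

Which atoms of the ring carry a shift of charge? At the oxygen, the calculation places a charge of -0.29 e on O4 at the reactant end of the path beside a charge of -0.39 e on O4 at the transition state. At the methylene end that meets sulfur, it places a charge of -0.29 e on C7 at the reactant end of the path beside a charge of -0.19 e on C7 at the transition state.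

How high is the climb? Unless something else is named, an energy here is an electronic energy at ωB97M-V/def2-TZVP on geometries from B3LYP-D3(BJ)/def2-SVP in the gas phase, and a barrier is counted from the reactant at its lowest located minimum. The calculation gives a barrier in electronic energy above the reactant at its lowest located minimum at ωB97M-V/def2-TZVP//B3LYP-D3(BJ)/def2-SVP in the gas phase that comes to 33.0 kcal/mol.

Does a continuum medium alter the picture? Going from the gas phase to the SMD (solvation model based on density) continuum model of acetonitrile at B3LYP-D3(BJ)/def2-SVP, in electronic energy, lowers the barrier, counted from the reactant at its lowest located minimum, by 1.7 kcal/mol. For the other medium examined, going from the gas phase to the SMD (solvation model based on density) continuum model of toluene at B3LYP-D3(BJ)/def2-SVP, in electronic energy, moves the barrier, counted from the reactant at its lowest located minimum, by 0.8 kcal/mol, which counts as about the same.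

Where does the step end? The path closes with a -12.9 kcal/mol reaction energy in electronic energy between the reactant and the product, each at its lowest located minimum at ωB97M-V/def2-TZVP//B3LYP-D3(BJ)/def2-SVP in the gas phase.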